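The forecaster had only the drawn structures, the list of bonds that change, and the method to be used. It saw no geometry, no energy and no bond order. The starting material is `[H]/N=[C:1](\C)[C:8](=[O:9])/[CH:2]=[C:4](\C)N` and the product is `[H]/N=[C:1](\C)[C:4](C)(N)[CH:2]=[C:8]=[O:9]`.

Reading the two drawings side by side is simple enough. C1 is the imine carbon and carries a methyl group. In the starting material it is attached to the carbonyl carbon C8. In the product it is attached to C4, the carbon that carries a methyl group and the amino group. So C8-C1 breaks and C1-C4 forms. The bond C4-C2 drops to a single bond, and C8-C2 rises to a double bond. What is left at that end of the molecule is a ketene, with C8 doubly bonded to both C2 and O9. Four of the labelled atoms, namely C1, C8, C2 and C4, make up the ring at the transition state, and O9 lies outside it.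

The forecaster reasoned that moving a carbon group from one end of a three-carbon frame to the other should be difficult. It argued that the migrating carbon would have to keep contact with both ends at once, and that the orbitals should be poorly suited to this. It thought that the imine group and the amino nitrogen at C4 could spread out some of the developing charge, so that the cost should be eased somewhat. The forecaster judged that the ketene would have given up the conjugation of the starting material, so the step should cost energy. The forecaster concluded that the transition state should lie on the product side, with the new bond already formed to a good extent and the old one stretched. It expected the forming distance to be the longer of the two.

Now to the optimised saddle point, which has a single imaginary frequency of 534i cm-1. The migrating carbon is found with a C1-C4 distance of 2.21 Å at the transition state, against a C1-C4 distance of 1.55 Å at the product end of the path. On this forming bond, the blind forecast of 2.10 Å for C1-C4 at the transition state was 0.11 Å too short, which counts as a hit. At the other side of C1 the structure has a C8-C1 distance of 1.97 Å, set against a C8-C1 distance of 1.53 Å at the reactant end of the path. The blind forecast of 2.02 Å for C8-C1 at the transition state was 0.05 Å too long, which counts as a hit.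

Lengths alone do not tell how much bonding remains. One note on terms: by bond order is meant the Wiberg bond order in the IAO basis, by charge the IAO charge, at B3LYP-D3(BJ)/def2-SVP. The saddle point shows C1-C4 with a bond order of 0.29 at the transition state and C8-C1 with a bond order of 0.42. In the frame that C1 crosses, the calculation finds C8-C2 with a bond order of 1.57 and C4-C2 with a bond order of 1.02. Outside the ring stands C8-O9 with a bond order of 1.77. Counted as progress, C1-C4 has made 32% of its change in bond order, and C8-C1 has made 55% of its change in bond order. Over the pair, on average the two forming and breaking bonds stand at 43% of their change in bond order. Regarding the place of the saddle point on the path, the blind forecast that the transition state would be late does not hold: the saddle point is central. The path itself is plain: along the path the bonds change in one stage.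

What remains is the cost. For the energies, what follows is electronic energy at M06-2X/def2-TZVP on geometries from B3LYP-D3(BJ)/def2-SVP in the gas phase wherever nothing else is named, with each barrier counted from the minimum at the reactant end of the path. The product end comes with a 9.8 kcal/mol reaction energy in electronic energy between the minima at the two ends of the path at M06-2X/def2-TZVP//B3LYP-D3(BJ)/def2-SVP in the gas phase. Two other methods were tried on the same geometries. One gives a 61.8 kcal/mol barrier in electronic energy above the minimum at the reactant end of the path at B3LYP-D3(BJ)/def2-SVP in the gas phase. The other gives a 62.8 kcal/mol barrier in electronic energy above the minimum at the reactant end of the path at ωB97M-V/def2-TZVP//B3LYP-D3(BJ)/def2-SVP in the gas phase. The reference method yields a 63.6 kcal/mol barrier in electronic energy above the minimum at the reactant end of the path at M06-2X/def2-TZVP//B3LYP-D3(BJ)/def2-SVP in the gas phase. For the height of this climb, the blind forecast of 40.0 kcal/mol for the barrier in electronic energy above the minimum at the reactant end of the path at M06-2X/def2-TZVP//B3LYP-D3(BJ)/def2-SVP in the gas phase was 23.6 kcal/mol too low.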